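The forecaster could see two drawn structures, the list of bonds that change, and the method to be used. It could see no energy, no distance and no bond order. The reactant is `[H]/N=C(\C)NCC=C`, with labels `[H]/N=[C:4](\C)[NH:7]C[CH:8]=[CH2:2]`. Here N7 is bonded to the amidine carbon C4 and, through a methylene group, to the alkene made of C8 and the terminal C2. The product is `[H]/N=[C:4](\C)[CH2:2][C@@H:8]1C[NH:7]1`, in which N7, C8 and that methylene group make a ring of three atoms.

What has to happen can be read off the drawings. C4-C2 forms, N7-C8 forms, and N7-C4 breaks. The carbon-nitrogen bond of the amidine is thus laid across the alkene, and the reacting atoms C4, N7, C8 and C2 form a ring of four atoms at the transition state.

How high should the barrier be? The forecaster reasoned that a single bond adding across a double bond through four centres is disfavoured by symmetry. It thought that the small ring would burden the product further. The forecaster judged that the plain allyl alkene would be a poor partner for either C4 or the lone pair of N7. Charge separation was expected to be costly with no polar medium around, so the barrier was expected to stay high.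

What should the saddle point look like? The forecaster pictured the imino group supporting positive charge on C4 as N7 departs, so the N7-C4 contact should be much stretched there. The N7-C8 contact was expected at a somewhat greater distance still, with N7 swinging toward C8. The forecaster assumed a reaction without a driving force or even costing energy, so the transition state should lie in the middle of the path.

Now the geometry. The optimised saddle point has a single imaginary frequency of 407i cm-1, and it shows an N7-C4 distance of 1.55 Å at the transition state, against an N7-C4 distance of 1.38 Å at the reactant end of the path. On this breaking bond, the blind forecast of 2.05 Å for N7-C4 at the transition state is 0.50 Å longer than the calculated value.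

The closing bond of the small ring comes next. The calculation finds an N7-C8 distance of 1.57 Å, to be set beside an N7-C8 distance of 1.46 Å at the product end of the path. The blind forecast of 2.10 Å for N7-C8 at the transition state is 0.53 Å longer than the calculated value. The third contact appears as a C4-C2 distance of 1.98 Å.

How far has each bond come? One convention is needed here: bond orders are Wiberg bond orders in the IAO basis and charges are IAO charges, at B3LYP-D3(BJ)/def2-SVP. In these terms N7-C4 stands at 31% of its change in bond order at the transition state, while N7-C8 stands at 77% of its change in bond order. For the new carbon-carbon bond, C4-C2 stands at 52% of its change in bond order. Over all of them, the three forming and breaking bonds have made 53% of their change in bond order on average. As to where the saddle point stands on the path, the blind forecast that the transition state would be central holds: the transition state is central.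

The energy remains. Its convention is this: unless something else is named, an energy here is an electronic energy at ωB97M-V/def2-TZVP on geometries from B3LYP-D3(BJ)/def2-SVP in the gas phase, and a barrier is counted from the minimum at the reactant end of the path. Between the two ends the computation yields a reaction energy of 12.8 kcal/mol in electronic energy between the minima at the two ends of the path at ωB97M-V/def2-TZVP//B3LYP-D3(BJ)/def2-SVP in the gas phase. The climb to the saddle point comes out as a 79.5 kcal/mol barrier in electronic energy above the minimum at the reactant end of the path at ωB97M-V/def2-TZVP//B3LYP-D3(BJ)/def2-SVP in the gas phase. For this height, the blind forecast of 58.0 kcal/mol for the barrier in electronic energy above the minimum at the reactant end of the path at ωB97M-V/def2-TZVP//B3LYP-D3(BJ)/def2-SVP in the gas phase lies 21.5 kcal/mol under the calculated value.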